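An acetyl group and a benzyl group stand at the two ends of the reacting atoms in the molecule on the left, and the step as drawn is `C[C:4](=O)[O:6]/[CH:9]=[N:3]/Cc1ccccc1>>C[C:4](=O)[N:3](Cc1ccccc1)[CH:9]=[O:6]`. The step drawn here, read from left to right, is a Mumm rearrangement. The reacting atoms form an open chain. The acetyl carbon C4 carries a methyl group and a carbonyl oxygen and is joined by a single bond to O6. O6 is bonded in turn to C9, a carbon whose other substituent is one hydrogen, and C9 is joined by a double bond to N3. N3 bears the benzyl group through its methylene carbon. The molecule on the right is an imide: N3 carries three carbon substituents, namely the benzyl group, the acetyl group through C4, and a formyl group made up of C9, its hydrogen and O6. On the product side N3-C4 is the new bond and O6-C4 is gone: C4 passes from O6 to N3. C9-O6 rises to a double bond, and C9-N3 drops to a single bond. Neither side carries a formal charge. The energies are electronic, in the gas phase; the two levels differ in how the energy is computed, not in the structures: the geometries are those of B3LYP-D3(BJ)/def2-SVP; a reaction energy is the difference between the reactant and the product, each at its lowest located minimum. For this step the calculation gives a reaction energy of -19.7 kcal/mol at B3LYP-D3(BJ)/def2-SVP and of -16.7 kcal/mol at ωB97M-V/def2-TZVP: the reaction energy shifts by +3.0 kcal/mol. Within the class, over 147 counted steps, the shift has its median at +2.3 kcal/mol; +1.5 kcal/mol to +3.1 kcal/mol holds eight of ten; this step, one of those counted, lies inside that span. For a further step in this class, add 2.3 kcal/mol to the value at B3LYP-D3(BJ)/def2-SVP, and the result estimates that step's reaction energy at ωB97M-V/def2-TZVP, give or take 0.8 kcal/mol, that span's farthest reach from its median; that margin is on the change of level alone. This step by the rule: -19.7 kcal/mol plus 2.3 kcal/mol comes to -17.4 kcal/mol, where ωB97M-V/def2-TZVP gives -16.7 kcal/mol; the two values lie 0.7 kcal/mol apart, inside the margin.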